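What happens in `C1COC(/[CH:2]=[CH:1]\[CH2:9][O:3][CH:6]=[CH2:5])O1>>C1COC([C@H:2]([CH2:5][CH:6]=[O:3])[CH:1]=[CH2:9])O1`, and how high is its barrier?

Start with what has to be made and broken: C5-C2 forms and O3-C9 breaks. Now find those atoms in the reactant by walking along the chain from its terminal methylene. C5 is double-bonded to C6, C6 carries O3, O3 is joined to the methylene carbon C9, C9 is joined to C1, and C1 is double-bonded to C2. That is a row of six atoms with a double bond at each end, a vinyl group on one side of O3 and an allyl group on the other: the frame of a Claisen rearrangement. The two ends of the row, C5 and C2, are the atoms that meet. The C1-C2 double bond is drawn Z. C2 carries a five-membered acetal ring of three carbons and two oxygens, attached through the carbon that stands between the oxygens. None of the bonds of that ring changes, and neither does its bond to C2.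

Now do the bookkeeping along the row. O3-C9 breaks, which leaves O3 with C6 as its one partner, so C6-O3 rises to a double bond. C5 takes C2 as a new partner, so C5-C6 drops to a single bond. At the other end, C2 takes C5, so C1-C2 drops to a single bond, and C9 parts from O3, so C9-C1 rises to a double bond. No hydrogen moves and no atom leaves, so the product is an isomer of the reactant. It holds an aldehyde, C6 with O3, behind the methylene C5. C2 now bears that methylene, a new vinyl group made of C1 and C9, the acetal ring and one hydrogen: four different groups, a stereocentre as drawn. At the saddle point the six reacting atoms form a ring, and the calculation finds it a chair.

Energies are electronic, at B3LYP-D3(BJ)/def2-SVP; the barrier is counted from the minimum at the reactant end of the path; each number in a solvent rests on single points at the gas-phase geometries and is set against the gas phase; 0.5 kcal/mol or less counts as about the same. The calculation gives a barrier of 26.8 kcal/mol in the gas phase. The conductor-like model lowers the barrier by 1.2 kcal/mol in acetonitrile and lowers it by 0.6 kcal/mol in toluene. SMD lowers the barrier by 1.0 kcal/mol in acetonitrile and lowers it by 0.6 kcal/mol in toluene. The conductor-like model and SMD lie within 0.5 kcal/mol of each other in the barrier, for each solvent. By charge is meant the IAO charge. The labelled atoms are C5, C6, O3, C9, C1 and C2 of the row as drawn: C5-C2 forms, O3-C9 breaks, C6-O3 rises to a double bond, C9-C1 rises to a double bond, C5-C6 drops to a single bond and C1-C2 drops to a single bond. The labelled atoms bear about as much charge, whatever its sign, at the transition state as at the reactant end of the path. In every 100 steps computed alike whose labelled atoms bear about as much charge, signs aside, at the transition state, acetonitrile in the conductor-like model lowers the barrier in 54, raises it in 13 and leaves it about the same in 33: this step belongs to the 54 with the lower barrier; in SMD acetonitrile lowers this step's barrier.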